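`CN1CCN(c2nc(-c3ccccc3)nc3cc[c:2]([I:1])cc23)CC1.[Cu:3]<-1(<-[n]2ccccc2-c2cccc[n]21)[N:4]1C(=O)CCC1>>[Cu:3]<-1(<-[n]2c(-c3cccc[n]31)cccc2)([N:4]1CCCC1=O)([c:2]1ccc2nc(nc(N3CCN(C)CC3)c2c1)-c1ccccc1)[I:1]`

Start at the methyl group on the piperazine ring. The other nitrogen of that ring sits on a quinazoline, which also carries a phenyl group, and on the benzo ring of the quinazoline C2 holds I1. The walk ends in the second molecule at Cu3, bonded to N4, whose ring carries a carbonyl group next to that nitrogen. An arrow in the drawing is a bond whose two electrons come from the ligand. The ligands on Cu3 at the start include bipyridine and a deprotonated pyrrolidinone. By the drawing, Cu3-C2 and Cu3-I1 form, and C2-I1 breaks. The step is the cleavage of an aryl-halogen bond at a neutral copper complex, an oxidative addition. At the start the two molecules make up one complex. The structures and energies are those of a neural network potential, OrbMol v2. The aryl halide is not yet bound to Cu3 at the start, and its approach is part of the climb.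

The forecaster had the drawing, the kind of step, the method and a note on the starting form, and no number. The forecaster read Cu3 as an electron-rich monovalent centre, fed by the neutral chelate and the anionic N4, and took the lactam nitrogen as a strong donor that lifted the filled metal orbitals toward the antibonding orbital of the carbon-iodine bond. It judged the fused diazine ring electron-poor, lowering that acceptor orbital and steadying charge at C2, with the distant piperazine offsetting this only slightly. The weak bond to iodine argued for an insertion of the metal into that bond, yet copper held its d electrons tightly and had to reach a strained, high-valent state, and the forecaster weighed this as a substantial barrier, softened by the weak bond. Part of the climb it assigned to losing the dispersion contact of the starting minimum, with nothing in the gas phase to steady the polarised saddle point. The product it placed uphill, the new bonds to copper failing to repay the broken bond and the cost of oxidation. It pictured a fairly late saddle point, with Cu3 and C2 already almost bonded and the carbon-iodine bond well stretched.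

OrbMol v2 approximates ωB97M-V/def2-TZVPD, and a small network taught at that level on like steps corrected its electronic energies. The complex was taken as a singlet throughout. Gas-phase electronic energy is meant, measured from the first minimum. The path passes a saddle point 24.7 kcal/mol above the start. Just one starting conformer and arrangement of the partners was followed. The step ends 20.2 kcal/mol above its start, and it has a barrier of 4.5 kcal/mol for the way back. For the barrier the guess stood at 27.0 kcal/mol, 2.3 kcal/mol too high. For end minus start the guess came to 13.0 kcal/mol, 7.2 kcal/mol too low.

Next come the bond lengths. C2-I1 reads 2.41 Å at the transition state, against 2.09 Å at the start and 3.04 Å at the end. On C2-I1 at the transition state the forecaster gave 2.42 Å, which is 0.01 Å too long. Cu3-C2 runs from 2.07 Å in the transition structure to 1.91 Å at the end. For Cu3-C2 at the transition state the forecast stood at 2.00 Å, 0.07 Å too short. Cu3-I1 is 2.54 Å at the saddle point and 2.49 Å at the end. At the transition state Cu3-N4 is 1.97 Å, at the end 1.90 Å. The angle C2-Cu3-I1 passes from 62° at the transition state to 86° at the end. The angle N4-Cu3-C2 passes from 91° at the saddle point to 84° at the end. Only this step of the cycle was computed. One nitrogen of the chelating ligand is held only loosely by copper once this step has ended.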